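The step is drawn here: `[Pd:1]([CH2:6][CH2:5]c1c2c(n(cn2)-c2ccc(OCC(C)C)cc2)ncn1)(<-[P:2](c1c(-c2ccccc2)cccc1)(C(C)(C)C)C(C)(C)C)[Cl:3]>>[PdH:1]<-1([Cl:3])(<-[P:2](C(C)(C)C)(C(C)(C)C)c2c(cccc2)-c2ccccc2)<-[CH2:6]=[CH:5]1c1ncnc2n(-c3ccc(OCC(C)C)cc3)cnc12`. From the far end of the drawing, an isobutoxy group sits on a benzene ring, and that ring is attached by a ring nitrogen to the five-membered half of a purine; the six-membered half carries C5, which holds H5 and is bonded to C6, and C6 is bonded to Pd1. The step is the loss of a beta hydrogen from a palladium alkyl to the metal. In the starting complex Pd1 bears a biphenylyl di-tert-butylphosphine and chloride. OrbMol v2 (a neural network potential) gave both energies and geometries. At the start H5 and C5 are held by Pd1 in an agostic contact that is not drawn. By the drawing, Pd1-H5 forms, and C5-H5 breaks; C5 joins Pd1 as part of the bound alkene. On Pd1, C6 lies opposite P2 at the start and the former H5 opposite Cl3 at the end, and no rearranged form was calculated.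

Working from a note on the starting form, the drawing and the kind of step, and with no number in hand, the forecaster reasoned that the agostic contact left only a short slide of H5 onto the metal, with little bond breaking still to pay for, and anticipated a small barrier. C6 opposite P2 set two strong donors against each other, and turning C6 into part of a side-on alkene promised relief, although a hydride opposite chloride was judged tolerable rather than ideal. The lost carbon-hydrogen bond seemed only partly repaid, which pointed to a mildly uphill step. The electron-poor fused ring on C5 was thought to help the metal hold the alkene and to stabilise the new double bond, favouring the product modestly. The crowding groups were expected to change little around a compact alkene that stayed in the same pocket. A product slightly uphill then implied a late saddle point lying close to it in energy, with Pd1-H5 almost a full hydride bond and C5-H5 well stretched.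

In the starting form C5-H5 is 1.19 Å, at the top of the barrier 1.63 Å. Pd1-H5 is 1.56 Å at the top of the barrier and 1.52 Å in the final form. The forecast of 1.56 Å for Pd1-H5 at the saddle met the computed value. The guess of 1.55 Å for C5-H5 in the transition state turned out 0.08 Å too short. Pd1-C5 runs from 2.33 Å in the starting form to 2.25 Å at the top of the barrier. Pd1-C6 is 2.01 Å in the starting form, 2.12 Å at the top of the barrier and 2.35 Å in the final form. In the starting form C6-C5 is 1.48 Å, at the top of the barrier 1.40 Å, in the final form 1.35 Å. At the top of the barrier Pd1-P2 stands at 2.36 Å; it is 2.44 Å in the starting form and 2.28 Å in the final form. Pd1-Cl3 passes from 2.34 Å through 2.40 Å at the top of the barrier to 2.43 Å.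

OrbMol v2 imitates ωB97M-V/def2-TZVPD, and a small network taught at that level on similar steps corrected the electronic energies. Electronic energies contain no zero-point energy, and a hydrogen moves in this step. The zero is the first minimum, in gas-phase electronic energy, unless said otherwise. The path crosses a saddle point 3.3 kcal/mol above the start in electronic energy. A single initial conformer stands behind the barrier. The guess of 5.0 kcal/mol for the barrier in electronic energy ended up 1.7 kcal/mol too high. Counted from the start, the final form is 1.4 kcal/mol lower in electronic energy. For the end minus the start in electronic energy the forecast was 3.0 kcal/mol, 4.4 kcal/mol too high. The thermal terms stem from the uncorrected potential. The corrected energies then give 3.1 kcal/mol as the free energy of activation at 298 K and one atmosphere (low modes after Grimme). The free energy of the step at 298 K comes to -1.6 kcal/mol.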